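`C[c:4]1nc[cH:6][n:7][n:3]1.CS[C:1]#[CH:2]`

A methyl group sits on C4 of the six-membered ring in `C[c:4]1nc[cH:6][n:7][n:3]1.CS[C:1]#[CH:2]>>CS[c:1]1[cH:6]cn[c:4](C)[cH:2]1.[N:7]#[N:3]`, and C4 has N3 as a neighbour on one side and the unlabelled ring nitrogen on the other. C6 carries a hydrogen and has N7 as a neighbour. N3 and N7 are bonded to each other, so the ring holds three nitrogen atoms, two of them adjacent. On the alkyne, C1 carries the methylthio group and C2 a hydrogen. Each of these groups stays on its carbon as drawn. Two new bonds link C4 to C2 and C6 to C1, while C4-N3 and N7-C6 break. N3 and N7 leave as dinitrogen, and the new six-membered ring has C1 between C6 and C2, with the unlabelled nitrogen as its one nitrogen atom.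

The step drawn here, read from left to right, is a Diels-Alder reaction of a triazine or pyridazine with an alkyne in which dinitrogen leaves in the same kinetic step. From the saddle point the path followed at this level leads down to the aromatic ring and dinitrogen and passes the bicyclic adduct's geometry without stopping at a minimum.

Two conventions hold from here on: energies are given in electronic energy at B3LYP-D3(BJ)/def2-SVP in the gas phase, unless something else is named, and a barrier is counted from the complex of the two partners, and the bond orders are of Wiberg's kind, in the IAO basis. Where on the stretch of the four drawn bonds does the transition state lie? 15% of the stretch of the path in which the bonds change lies before the transition state. C4 and C6 are the atoms to watch: 15% of the way along the stretch of the path in which the bonds change the electronic energy at B3LYP-D3(BJ)/def2-SVP in the gas phase lies 25.0 kcal/mol above the complex of the two partners; C4-C2 measures 2.15 Å (bond order 0.35), C6-C1 measures 2.20 Å (0.33), C4-N3 measures 1.39 Å (1.20), N7-C6 measures 1.38 Å (1.27). The climb to the saddle point comes out as a barrier in electronic energy above the complex of the two partners at B3LYP-D3(BJ)/def2-SVP in the gas phase that comes to 25.0 kcal/mol. Beside it stands a barrier in electronic energy above the complex of the two partners at ωB97M-V/def2-TZVP//B3LYP-D3(BJ)/def2-SVP in the gas phase that comes to 26.7 kcal/mol.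

Which of the two new bonds has come further at the transition state? C4-C2 and C6-C1 are about equally far along at the transition state. And all four bonds, how far have they come by then? The four forming and breaking bonds have made 20% of their change in bond order at the transition state, on average: by that measure (under 40% early, over 60% late) it is early; where it lies on the way, in per cent of the stretch, is another measure.

Do C4-C2 and C6-C1 change as a pair, or one after the other? Along the path C4-C2 and C6-C1 change together.

Where on the stretch does each of the four bonds make its change? C4-C2 has made half of its change by 26% of the stretch of the path in which the bonds change, and C6-C1 has made half of its change by 26% of that stretch. For the two ring bonds, C4-N3 has made half of its change by 71% of that stretch, and N7-C6 has made half of its change by 71% of that stretch.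

How does C4-N3 stand against C4-C2, the two bonds that share C4? Along the path C4-N3 lags behind C4-C2. And how does N7-C6 stand against C6-C1, the two bonds that share C6? Along the path C6-C1 changes before N7-C6.

C4-N3 and N7-C6 are now the bonds to read, next to the pair of new bonds: 51% of the way along the stretch of the path in which the bonds change the electronic energy at B3LYP-D3(BJ)/def2-SVP in the gas phase lies 22.3 kcal/mol below the complex of the two partners; C4-C2 measures 1.52 Å (bond order 1.00), C6-C1 measures 1.51 Å (1.00), C4-N3 measures 1.60 Å (0.82), N7-C6 measures 1.57 Å (0.85).

The path goes on beyond the point at 51% of that stretch: the energy there is still 74.0 kcal/mol above the minimum at the product end of the path. The calculation finds a reaction energy of -96.3 kcal/mol in electronic energy between the minima at the two ends of the path at B3LYP-D3(BJ)/def2-SVP in the gas phase.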